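Faced with `CC[C:2]#[N+:4][N-:1]c1ccccc1.CS[C:7]#[CH:5]>>CC[c:2]1[n:4][n:1](-c2ccccc2)[cH:5][c:7]1SC`, a forecaster would think first of how unlike the two ends of the dipole should be. As drawn, from left to right, this step is a 1,3-dipolar cycloaddition of a nitrile imine to an alkyne. Partner A is `CC[C:2]#[N+:4][N-:1]c1ccccc1`, which bears N1, C2 and N4, and partner B is `[CH:5]#[C:7]SC`, which bears C5 and C7. In partner A, N1 carries the phenyl ring, C2 carries the ethyl group, and N4 stands between them. In partner B, C7 carries the methylthio group and C5 carries a hydrogen. Two bonds form, C2-C7 and N1-C5, so a five-membered ring closes.

The forecaster judged C2 to be the electrophilic end of the dipole. It reasoned that N1 should be the softer and more nucleophilic end. The forecaster argued that the sulfur on C7 would feed density toward C5. It thought that the same sulfur could stabilize charge developing at C7. The forecaster concluded that C2-C7 should run ahead of N1-C5. That would make C2-C7 the shorter distance at the transition state and N1-C5 the longer. The forecaster reasoned that a reactive dipole and an alkyne with a heteroatom donor should need less of a climb than an unactivated alkyne would. It expected the transition state to be early because the step should release a great deal of energy on forming the ring. The reacting atoms should still stand apart there, with both partners only slightly bent.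

What has to be known first is whether a saddle point links these partners at all, and what sort of point it is. The calculation locates one with a single imaginary frequency of 317i cm-1, and the path runs in one stage. How long are the two forming bonds there? The optimised structure has C2-C7 measuring 2.38 Å at the transition state. The forecast of 2.25 Å for C2-C7 was 0.13 Å too short, which counts as a hit. At the nitrogen end of the new ring, the same structure has N1-C5 measuring 2.38 Å. The forecast of 2.45 Å for N1-C5 was 0.07 Å too long, which counts as a hit.

A length means little without its end point, and the product supplies one. The finished ring has C2-C7 measuring 1.43 Å at the product end of the path and N1-C5 measuring 1.37 Å. Lengths alone leave open how much bonding has begun, so a second measure is needed. Here by bond order is meant the Wiberg bond order in the IAO basis, by charge the IAO charge, at B3LYP-D3(BJ)/def2-SVP. The saddle point carries a C2-C7 bond order of 0.20 at the transition state and an N1-C5 bond order of 0.20. Measured against the finished bonds, the two forming bonds have made 16% of their change in bond order on average. The blind forecast that the transition state would be early holds: the saddle point is early.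

Do the two new bonds differ at this point? At the transition state, C2-C7 and N1-C5 are about equally far along. What about the motion that carries the system across the saddle? Of the stretching of the two forming bonds in the imaginary mode, C2-C7 makes up 64%. And the multiple bonds already present? The structure retains a C2-N4 bond order of 2.14 at the transition state and a C7-C5 bond order of 2.56.

Does charge cross from one molecule to the other? Partner A has given up 0.08 e of charge at the transition state, and partner B has taken up 0.08 e of charge at the transition state. Which pairing of frontier orbitals lies closer? The gap from the HOMO of partner A to the LUMO of partner B at B3LYP-D3(BJ)/def2-SVP, 5.3 eV, and the gap from the HOMO of partner B to the LUMO of partner A at B3LYP-D3(BJ)/def2-SVP, 5.2 eV, are about the same.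

What does it cost to bring the partners into this shape, and what comes back? Those are energies, and energies need a convention. Energies are given in electronic energy at ωB97M-V/def2-TZVP//B3LYP-D3(BJ)/def2-SVP in the gas phase, unless something else is named, and a barrier is counted from the separated molecules. The electronic distortion energy of partner B at B3LYP-D3(BJ)/def2-SVP in the gas phase, 5.2 kcal/mol, is smaller than that of partner A, 9.1 kcal/mol. Against that cost stands an electronic interaction energy of -12.6 kcal/mol between the two distorted partners at the transition state at B3LYP-D3(BJ)/def2-SVP in the gas phase.

Two energies of the whole step remain to be asked for: what separates its two ends, and how high the pass between them is. The two ends are separated by a reaction energy of -109.2 kcal/mol in electronic energy between the separate, relaxed molecules of the two sides at ωB97M-V/def2-TZVP//B3LYP-D3(BJ)/def2-SVP in the gas phase. For the pass itself, the calculation arrives at a barrier in electronic energy above the separated molecules at ωB97M-V/def2-TZVP//B3LYP-D3(BJ)/def2-SVP in the gas phase that comes to 4.9 kcal/mol. The blind forecast of 12.0 kcal/mol for the barrier in electronic energy above the separated molecules at ωB97M-V/def2-TZVP//B3LYP-D3(BJ)/def2-SVP in the gas phase was 7.1 kcal/mol too high.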